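`C/[N:5]=[CH:7]/[C:3](C#N)=[C:2](/C)[CH3:1]>>C[NH:5]/[CH:7]=[C:3](/C#N)[C:2](C)=[CH2:1]`

`C/[N:5]=[CH:7]/[C:3](C1CCC1)=[C:2](/C)[CH3:1]>>C[NH:5]/[CH:7]=[C:3](/C1CCC1)[C:2](C)=[CH2:1]`

Read from left to right, both reactions drawn here are of one class: each is a [1,5] sigmatropic shift of hydrogen from a methyl group, cis to the imine carbon and facing the lone pair of nitrogen, to the nitrogen of a 1-azadiene, giving a dienamine.

The single change between the two structures is the group on C3: a cyano group in the cyano member, a cyclobutyl group in the cyclobutyl member. The cyclobutyl group is a ring of four carbons, attached through one of them. The rest of the drawing is common to both members. Each reactant is an azadiene with a methyl group on N5, a double bond C7-N5, a single bond C3-C7 and a double bond C2-C3. C2 carries two methyl groups, and C1 is the carbon of the one that supplies H1. In both reactions H1-C1 breaks and H1-N5 forms. Along the chain, C7-N5 drops to a single bond, C3-C7 rises to a double bond, C2-C3 drops to a single bond and C1-C2 rises to a double bond. The changed group therefore sits further off from the hydrogen transfer: C3 is bonded to neither C1 nor N5, and it stands two bonds from each, in the middle of the chain N5-C7-C3-C2-C1. Each product is a dienamine, with H1 and the methyl group on N5 and a methylene end at C1.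

The two barriers have one kind of zero: the reactant at its lowest located minimum; gaps of 1.0 kcal/mol or less are left uncalled; the barriers are told at B3LYP-D3(BJ)/def2-SVP, in the gas phase, all of them; both kinds of energy are asked on one set of geometries, optimised at B3LYP-D3(BJ)/def2-SVP, with the harmonic frequencies from there; for the free energies every molecule counts as an ideal gas at 1 atm and 298.15 K.

The barriers in electronic energy are 23.3 kcal/mol for the cyano member and 23.8 kcal/mol for the cyclobutyl member: the two lie 0.5 kcal/mol apart, too close to call.

For the cyano member the barrier in free energy is 20.9 kcal/mol, for the cyclobutyl member it is 22.3 kcal/mol; the cyano member's is the lower by 1.4 kcal/mol.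

Going from electronic energy to free energy, the barrier of the cyano member moves by -2.4 kcal/mol, that of the cyclobutyl member by -1.5 kcal/mol; taken as the cyclobutyl member's barrier less the cyano member's, the gap is +0.5 kcal/mol in electronic energy and +1.4 kcal/mol in free energy, a move of 0.9 kcal/mol.

Over 59 counted pairs, made of 47 reactions of this class, the sizes of the moves have these medians: 1.9 kcal/mol for a barrier, 0.4 kcal/mol for a gap; for eight of ten gaps the move is 0.9 kcal/mol or less; 44 of the pairs have a gap that is called in electronic energy: in free energy the order is kept in 44 of these, turned round in none and too close to call in none; this pair is one of those counted.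

Turning to a further pair of the class, the gap in electronic energy stands for the gap in free energy, give or take 0.9 kcal/mol in eight cases of ten; against a gap's 0.4 kcal/mol, a barrier's own median move is 1.9 kcal/mol: twice as much or more; these numbers leave aside how near the harmonic treatment comes to the truth.

This pair's own move of the gap, 0.9 kcal/mol, lies within the 0.9 kcal/mol of eight in ten; in electronic energy the two are too close to call; in free energy the cyano member has the lower barrier.

How often such an estimate holds was counted on some computed cases of the class; for further cases it may hold less often.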